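Which bonds change between the labelled atoms in this step, and how high is its barrier? The alkyne `[CH:9]#[C:8]C(C)(C)C1CCC1` ends in C9, which bears one hydrogen; the other alkyne carbon, C8, bears a quaternary carbon that carries two methyl groups and a cyclobutyl group, a four-membered ring of carbons. The second molecule, `Cl[B:1](Cl)[Cl:4]`, is boron trichloride: B1 bears three chlorine atoms, Cl4 among them. The reaction as drawn is `CC(C)(C1CCC1)[C:8]#[CH:9].Cl[B:1](Cl)[Cl:4]>>CC(C)(C1CCC1)/[C:8](=[CH:9]/[Cl:4])[B:1](Cl)Cl`. As drawn, from left to right, this step is a haloboration of an alkyne, boron and the halogen adding to one side over four centres. C8 and C9 are joined by the triple bond, and B1 and Cl4 are the two atoms that add across it. C8-B1 forms on the carbon that bears the quaternary substituent. C9-Cl4 forms on the carbon that bears the hydrogen. B1-Cl4 breaks, and C8-C9 becomes a double bond. In the product `CC(C)(/[C:8](=[CH:9]/[Cl:4])[B:1](Cl)Cl)C1CCC1`, C8 now bears boron, which keeps two chlorine atoms, and C9 now bears Cl4 beside its hydrogen.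

In this class two molecules meet at the saddle point; its barriers here are measured from the separated molecules, at B3LYP-D3(BJ)/def2-SVP, on that level's own geometries and harmonic frequencies, each gas ideal at 1 atm, 298.15 K. A free energy of activation holds more than the electronic barrier: the changes in zero-point energy and thermal enthalpy, and the entropy change times minus the temperature. A barrier of 25.7 kcal/mol in free energy stands beside this step's electronic barrier of 12.7 kcal/mol: the correction is +13.0 kcal/mol. The entropy term alone comes to +12.9 kcal/mol: at the saddle point two molecules move as one unit, and free motion has turned into vibration. Among 87 steps of this class the correction runs from +11.2 kcal/mol to +13.9 kcal/mol in four cases of five, with +12.6 kcal/mol as its median; the step told here lies inside that range. On a further step of the class add 12.6 kcal/mol to the electronic barrier and keep a margin of 1.4 kcal/mol: that held in at least four of five counted steps. Applied here the rule yields 25.3 kcal/mol, the calculation 25.7 kcal/mol; that leaves 0.4 kcal/mol, which is inside the margin.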